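The question is which of the four cycloaddition paths open to a nitrone and an alkene has the smallest barrier, and what goes along with that barrier.

The nitrone `C/[CH:2]=[N+:7](/C)[O-:5]` carries a methyl group on C2 and a second methyl group on N7. O5 is its negatively charged end and N7 its positively charged centre. The alkene `C/[CH:9]=[CH:6]/C1OCCO1` has a methyl group on C9 and a dioxolane ring on C6. C2 and O5 are the two ends that can bond to the alkene, and C6 and C9 are the two carbons that can receive them.

Two bonds form on each path, and they close a five-membered ring of C2, N7, O5, C6 and C9. In the product the formal charges on N7 and O5 are gone, and C2-N7 and C6-C9 each drops to a single bond. The fork has two parts. One is which alkene carbon goes to which end of the nitrone, and the other is the choice of exo or endo, for which the alkene's methyl group is the reference. The exo methyl-bearing carbon at oxygen path runs as `C/[CH:2]=[N+:7](/C)[O-:5].C/[CH:9]=[CH:6]/C1OCCO1>>C[C@H:2]1[N:7](C)[O:5][C@@H:9](C)[C@@H:6]1C1OCCO1`, with C2-C6 and O5-C9 as its new bonds. The endo methyl-bearing carbon at oxygen path forms these same two bonds and gives `C[C@@H]1ON(C)[C@@H](C)[C@H]1C1OCCO1`. The exo methyl-bearing carbon at carbon path runs as `C/[CH:2]=[N+:7](/C)[O-:5].C/[CH:9]=[CH:6]/C1OCCO1>>C[C@@H:2]1[N:7](C)[O:5][C@@H:6](C2OCCO2)[C@@H:9]1C`, with C2-C9 and O5-C6 as its new bonds. The endo methyl-bearing carbon at carbon path forms these same two bonds and gives `C[C@@H]1[C@@H](C2OCCO2)ON(C)[C@H]1C`.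

From these structures the forecaster reasoned that size should set which way round the alkene adds. The forecaster thought that C2 would seek the smaller alkene carbon because it already carried a methyl group. The forecaster reasoned that the dioxolane ring would draw electron density away from C6 and that C9 would be the better partner for C2. The forecaster judged that both methyl-bearing carbon at carbon paths should lie below both methyl-bearing carbon at oxygen paths. Within each pair it reasoned that the exo path should be the easier one because the methyl group on N7 would stand in the way of the endo path. The forecaster judged that the endo methyl-bearing carbon at oxygen path would have the highest barrier of the four.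

Unless something else is named, an energy here is an electronic energy at ωB97M-V/def2-TZVP on geometries from B3LYP-D3(BJ)/def2-SVP in the gas phase and a barrier is counted from the separated molecules. The blind forecast that the barriers would rise in the order the exo methyl-bearing carbon at carbon path, the endo methyl-bearing carbon at carbon path, the exo methyl-bearing carbon at oxygen path and the endo methyl-bearing carbon at oxygen path does not hold: in rising order of the barrier in electronic energy above the separated molecules at ωB97M-V/def2-TZVP//B3LYP-D3(BJ)/def2-SVP in the gas phase: the exo methyl-bearing carbon at oxygen path, 11.8 kcal/mol; the endo methyl-bearing carbon at oxygen path, 15.2 kcal/mol, and the endo methyl-bearing carbon at carbon path, 15.5 kcal/mol, about the same; the exo methyl-bearing carbon at carbon path, 17.1 kcal/mol.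

The four paths span a range of 5.3 kcal/mol between the lowest and the highest value of the barrier in electronic energy above the separated molecules at ωB97M-V/def2-TZVP//B3LYP-D3(BJ)/def2-SVP in the gas phase in the series. Setting the two methyl-bearing carbon at oxygen paths side by side, the barrier in electronic energy above the separated molecules at ωB97M-V/def2-TZVP//B3LYP-D3(BJ)/def2-SVP in the gas phase of the exo methyl-bearing carbon at oxygen path lies 3.4 kcal/mol below that of the endo methyl-bearing carbon at oxygen path. The exo methyl-bearing carbon at oxygen path is favoured over the endo methyl-bearing carbon at oxygen path, of the paths computed.

What do the transition states look like? The place to look is the pair of forming bonds on each path. By bond order is meant the Wiberg bond order in the IAO basis, at B3LYP-D3(BJ)/def2-SVP. The transition state is early in all four paths.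

C2-C6 has covered 40% of the way to its product bond order at the transition state of the exo methyl-bearing carbon at oxygen path, and O5-C9 has covered 38% of the way to its product bond order. At the transition state of the exo methyl-bearing carbon at oxygen path, C2-C6 and O5-C9 are about equally far along. C2-C6 has covered 38% of the way to its product bond order at the transition state of the endo methyl-bearing carbon at oxygen path, and O5-C9 has covered 38% of the way to its product bond order. At the transition state of the endo methyl-bearing carbon at oxygen path, C2-C6 and O5-C9 are about equally far along. C2-C9 has covered 42% of the way to its product bond order at the transition state of the exo methyl-bearing carbon at carbon path, and O5-C6 has covered 37% of the way to its product bond order. C2-C9 has covered 42% of the way to its product bond order at the transition state of the endo methyl-bearing carbon at carbon path, and O5-C6 has covered 37% of the way to its product bond order.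

The synchronicity completes this part, with a synchronicity of 0.98 at the transition state of the exo methyl-bearing carbon at oxygen path and a synchronicity of 1.00 at the transition state of the endo methyl-bearing carbon at oxygen path. Beside these stand a synchronicity of 0.94 at the transition state of the exo methyl-bearing carbon at carbon path and a synchronicity of 0.93 at the transition state of the endo methyl-bearing carbon at carbon path.

The products come next: in rising order of the reaction energy in electronic energy between the separate, relaxed molecules of the two sides at ωB97M-V/def2-TZVP//B3LYP-D3(BJ)/def2-SVP in the gas phase: the exo methyl-bearing carbon at oxygen path, -35.4 kcal/mol, and the endo methyl-bearing carbon at carbon path, -34.8 kcal/mol, about the same; the endo methyl-bearing carbon at oxygen path, -33.7 kcal/mol, and the exo methyl-bearing carbon at carbon path, -33.1 kcal/mol, about the same.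

Does the reaction energy go along with the barrier here?

Among the four paths, in every pair that differs in both, the lower barrier in electronic energy above the separated molecules at ωB97M-V/def2-TZVP//B3LYP-D3(BJ)/def2-SVP in the gas phase goes with the lower reaction energy between the separate, relaxed molecules of the two sides; in two further pairs the barrier differs though the reaction energy does not.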